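`CC(C)/[CH:8]=[S+:3]/[O-:6].CC(C)O[CH:1]=[CH2:7]`

Take the ring of five reacting atoms at the saddle point of this step, C8, S3, O6, C1 and C7, and read it from the reaction as drawn: `CC(C)/[CH:8]=[S+:3]/[O-:6].CC(C)O[CH:1]=[CH2:7]>>CC(C)O[C@H:1]1[O:6][S:3][C@H:8](C(C)C)[CH2:7]1`. As drawn, from left to right, this step is a 1,3-dipolar cycloaddition of a sulfine (a thiocarbonyl oxide) to an alkene.

What can you read off the drawing? C8 carries an isopropyl group and is double-bonded to S3, and S3 holds O6, with a formal positive charge on S3 and a formal negative charge on O6. In the alkene, C1 and C7 are joined by a double bond, and C1 carries the isopropoxy group. Which bonds must form? Two: C8-C7 and O6-C1. C8-S3 drops to a single bond, and C7-C1 drops to a single bond. The product is a ring that holds S3, O6, C1, C7 and C8. The saddle point is the exo one, with isopropoxy as the reference group.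

Where do the structures come from? The saddle point and the minima on both sides were optimised at B3LYP-D3(BJ)/def2-SVP in gas phase, and every other level you meet here is a single point on those structures. Two questions stand open. How high is this barrier at each level? And how far does each number differ from the one at the geometry's own level?

What follows is electronic energy at B3LYP-D3(BJ)/def2-SVP in the gas phase wherever nothing else is named, with each barrier counted from the separated molecules. You start from a barrier of 2.7 kcal/mol in electronic energy above the separated molecules at B3LYP-D3(BJ)/def2-SVP in the gas phase. Now take the first single point, and the calculation gives a barrier of 7.1 kcal/mol in electronic energy above the separated molecules at M06-2X/6-31G(d)//B3LYP-D3(BJ)/def2-SVP in the gas phase. Change the basis set alone and you have a barrier of 13.8 kcal/mol in electronic energy above the separated molecules at M06-2X/def2-TZVP//B3LYP-D3(BJ)/def2-SVP in the gas phase. What about a second functional with that basis set? There you read a barrier of 15.9 kcal/mol in electronic energy above the separated molecules at ωB97X-D/def2-TZVP//B3LYP-D3(BJ)/def2-SVP in the gas phase.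

Now the two ends of the step. What energy separates the reactants from the product? You start from a -50.4 kcal/mol reaction energy in electronic energy between the separate, relaxed molecules of the two sides at B3LYP-D3(BJ)/def2-SVP in the gas phase. The first single point gives a -58.8 kcal/mol reaction energy in electronic energy between the separate, relaxed molecules of the two sides at M06-2X/6-31G(d)//B3LYP-D3(BJ)/def2-SVP in the gas phase. With the basis set changed alone, you have a -41.8 kcal/mol reaction energy in electronic energy between the separate, relaxed molecules of the two sides at M06-2X/def2-TZVP//B3LYP-D3(BJ)/def2-SVP in the gas phase. The second functional, with that basis set, gives a -36.9 kcal/mol reaction energy in electronic energy between the separate, relaxed molecules of the two sides at ωB97X-D/def2-TZVP//B3LYP-D3(BJ)/def2-SVP in the gas phase.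

How far does each barrier differ from the one at the geometry's own level? Take the levels in the same order. In electronic energy in the gas phase, the change from B3LYP-D3(BJ)/def2-SVP to M06-2X/6-31G(d)//B3LYP-D3(BJ)/def2-SVP raises the barrier, counted from the separated molecules, by 4.4 kcal/mol. For the next level, in electronic energy in the gas phase, the change from B3LYP-D3(BJ)/def2-SVP to M06-2X/def2-TZVP//B3LYP-D3(BJ)/def2-SVP raises the barrier, counted from the separated molecules, by 11.1 kcal/mol. And for the remaining one, in electronic energy in the gas phase, the change from B3LYP-D3(BJ)/def2-SVP to ωB97X-D/def2-TZVP//B3LYP-D3(BJ)/def2-SVP raises the barrier, counted from the separated molecules, by 13.2 kcal/mol.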